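Given `N#CC[CH2:4][C:8][Cl:7]`, does the calculation set the path to the E-alkene apart from the path to the Z-alkene?

I start with what is drawn. A chain runs from the cyano group through a methylene to C4, and C4 is joined to C8. C8 carries a chlorine and has two drawn bonds in all. C4 carries two hydrogens. One of them, H4, is the atom I follow.

I write the step for the E-alkene: `N#CC[CH2:4][C:8][Cl:7]>>N#CC/[CH:4]=[CH:8]/[Cl:7]`. H4 moves from C4 to C8. I read the changes off the drawing. The H4-C8 bond forms. The H4-C4 bond breaks. C4-C8 rises to a double bond. The other hydrogen stays on C4. The methylene and the cyano group stay as they are. The chlorine stays on C8.

Now the step for the Z-alkene: `N#CC[CH2:4][C:8]Cl>>N#CC/[CH:4]=[CH:8]\Cl`. I go through it atom by atom. The same hydrogen moves between the same two carbons. One bond forms, one breaks, one rises to a double bond. In each product, C8 holds a hydrogen, a chlorine and a double bond to C4. C4 holds one hydrogen and the methylene. The fork lies in the name of the product: `N#CC/C=C/Cl` on one side and `N#CC/C=C\Cl` on the other. Same start, same bonds, two alkenes. I keep the two paths apart by that name from here on.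

I now hold three questions. How far has H4 travelled at each transition state? How high is each barrier? Do the two products differ in energy? I take them one at a time, and I commit to each answer before I move on.

I need a measure for bond change, and I pin it down now: the bond orders are of Wiberg's kind, in the IAO basis, at B3LYP-D3(BJ)/def2-SVP.

I begin with the E-alkene path and the two distances to H4. H4-C8 at the E-alkene transition state, 1.32 Å, and H4-C4, 1.31 Å, are about the same. I turn to the Z-alkene path and ask the same thing. H4-C4 at the Z-alkene transition state, 1.29 Å, is shorter than H4-C8, 1.35 Å.

Where on each path does the saddle point sit? The transition state is central in both paths. I lay the two saddle points side by side, once. The two paths are about the same in the H4-C4 distance, the mean share of their change in bond order that the two forming and breaking bonds have made and the synchronicity, all at the transition state.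

H4-C8 remains on my list. On one side stands an H4-C8 distance of 1.32 Å at the E-alkene transition state. On the other stands an H4-C8 distance of 1.35 Å at the Z-alkene transition state.

The geometry is settled for me. I move to energy, and I fix the convention here: the level is ωB97M-V/def2-TZVP//B3LYP-D3(BJ)/def2-SVP in the gas phase and the energies are given in electronic energy, unless something else is named; a barrier is counted from the reactant at its lowest located minimum. Both paths leave the same reactant.

The height of the two transition states is my second question. For the pair, the barrier in electronic energy above the reactant at its lowest located minimum at ωB97M-V/def2-TZVP//B3LYP-D3(BJ)/def2-SVP in the gas phase on the Z-alkene path, 10.4 kcal/mol, and that on the E-alkene path, 11.3 kcal/mol, are about the same. As a gap, the barrier in electronic energy above the reactant at its lowest located minimum at ωB97M-V/def2-TZVP//B3LYP-D3(BJ)/def2-SVP in the gas phase of the E-alkene path and that of the Z-alkene path lie 0.9 kcal/mol apart, which counts as about the same.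

Back to where I began. The Z-alkene path and the E-alkene path lie too close to name a winner.

The third question is the products. The reaction energy in electronic energy between the separate, relaxed molecules of the two sides at ωB97M-V/def2-TZVP//B3LYP-D3(BJ)/def2-SVP in the gas phase on the Z-alkene path, -58.1 kcal/mol, and that on the E-alkene path, -58.0 kcal/mol, are about the same.

I end on the energies at the level of the geometries. The barrier in electronic energy above the reactant at its lowest located minimum at B3LYP-D3(BJ)/def2-SVP in the gas phase on the Z-alkene path, 10.5 kcal/mol, is lower than that on the E-alkene path, 12.6 kcal/mol.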